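`F[C:2]F.C[C:4](C)=[CH:3]c1ccoc1>>C[C:4]1(C)[C:2](F)(F)[C@H:3]1c1ccoc1`

`F[C:2]F.C[C:4](C)=[CH:3]F>>C[C:4]1(C)[C:2](F)(F)[C@H:3]1F`

The pair shown is made of two reactions of a single class: from left to right as drawn, an addition of a singlet carbene to an alkene (cyclopropanation) each time.

The 3-furyl member and the fluoro member use the same carbene, and in both it meets an alkene whose C4 end carries two methyl groups and whose C3 end carries one hydrogen. The left-hand side of each reaction holds two separate molecules: the carbene, which is C2 with its two fluorine atoms, and the alkene, with its double bond between C4 and C3. The right-hand side of each holds one molecule, a three-membered ring of C2, C3 and C4. Two bonds are new on the right, C2-C4 and C2-C3, and they are the same two in both reactions. C4-C3 drops to a single bond, and no bond is gone. The one group that is changed sits on C3. In the 3-furyl member it is a furan ring, joined to C3 through a ring carbon. In the fluoro member it is a fluorine atom bonded straight to C3. On both sides of each reaction the group stands directly on C3, an atom whose bonds change.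

What is compared throughout is the reaction energy at B3LYP-D3(BJ)/def2-SVP in the gas phase; the four numbers rest on the structures optimised at B3LYP-D3(BJ)/def2-SVP, on which the harmonic frequencies are computed at the same level; either member's reaction energy is a difference between the separate, relaxed molecules of the two sides: right-hand side less left-hand side; reaction energies are ranked with their signs, the more negative being the lower, and not ranked at 1.0 kcal/mol or less apart; in the free energies the temperature is 298.15 K and each molecule is an ideal gas at 1 atm; two molecules end as one in both reactions: translation and rotation are given up for vibration, a loss of entropy that the free energy counts and the electronic energy does not.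

Taken in electronic energy, the reaction energy is -54.0 kcal/mol in the 3-furyl member's case and -49.2 kcal/mol in the fluoro member's; the difference comes to 4.8 kcal/mol, and the lower value belongs to the 3-furyl member.

The 3-furyl member has a reaction energy of -37.2 kcal/mol in free energy, the fluoro member one of -32.7 kcal/mol; the difference comes to 4.5 kcal/mol, and the lower value belongs to the 3-furyl member.

Run the fluoro member's reaction forwards and the 3-furyl member's backwards, on paper: the energy of that exchange is the fluoro member's reaction energy less the 3-furyl member's.

From electronic energy to free energy, +16.8 kcal/mol is the shift of the 3-furyl member's reaction energy and +16.5 kcal/mol that of the fluoro member's; with its sign, the difference is +4.8 kcal/mol before and +4.5 kcal/mol after the change, 0.3 kcal/mol apart.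

For 106 pairs from 78 reactions of the class, 0.3 kcal/mol is the median size of a difference's change, 16.6 kcal/mol that of a reaction energy's shift; in eight pairs out of ten the change is 0.6 kcal/mol or less; of 65 pairs with a lower member in electronic energy, that member is still the lower in free energy in 59, the other one in none, and the call is too close in 6; this pair is part of that count.

For a pair of the class that was not counted, take the difference in free energy to be its value in electronic energy: within 0.6 kcal/mol of that value eight times out of ten; the ranking is kept in 59 of 65 ranked pairs; for a single reaction energy the median shift is 16.6 kcal/mol, two times the difference's 0.3 kcal/mol or more; what is measured is the change of the kind of energy, not the error of the harmonic treatment.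

Carried over unchanged, this pair's difference would be off by 0.3 kcal/mol, within the 0.6 kcal/mol allowed; in electronic energy as in free energy, the lower reaction energy belongs to the 3-furyl member.

How often such an estimate holds was counted on some computed cases of the class; for further cases it may hold less often.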